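`C/[C:8](CC#N)=[S+:2]\[O-:6].C[C:7]#[C:4]Br>>C[C@@:8]1(CC#N)[S:2][O:6][C:4](Br)=[C:7]1C`

`C/[C:8](C1CC1)=[S+:2]\[O-:6].C[C:7]#[C:4]Br>>C[C@@:8]1(C2CC2)[S:2][O:6][C:4](Br)=[C:7]1C`

The two reactions drawn here belong to one class: read from left to right, each is a 1,3-dipolar cycloaddition of a sulfine (a thiocarbonyl oxide) to an alkyne.

The single change between the two structures stands on C8 of the sulfine: the cyanomethyl member carries a cyanomethyl group there, a methylene unit bearing a cyano group, and the cyclopropyl member carries a cyclopropyl group, a three-membered carbocycle joined through one ring carbon. C8 is an atom that gains a bond, so the varied group sits directly on a reacting atom. Everything else is shared. C8 also bears a methyl group and is double-bonded to S2, and S2 carries O6; as drawn, S2 has the formal positive charge and O6 the formal negative charge. The partner in both members is the same alkyne, with a methyl group on C7 and a bromine atom on C4. In both, C8-C7 forms and O6-C4 forms, and no bond breaks as drawn. C8-S2 drops to a single bond, and C7-C4 drops to a double bond. Each product is a neutral five-membered ring of C8, S2, O6, C4 and C7, with sulfur and oxygen bonded to each other. C4 keeps the bromine and C7 the methyl group, and C8 is a stereocentre bearing methyl and the varied group.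

The level B3LYP-D3(BJ)/def2-SVP and the gas phase hold for every barrier here; the zero of both barriers is the separated molecules; both kinds of energy rest on the geometries computed at B3LYP-D3(BJ)/def2-SVP, and the harmonic frequencies are computed there too; no lower barrier is named where the two lie within 1.0 kcal/mol; the free energies are for 298.15 K, each molecule taken as an ideal gas at 1 atm; two freely moving molecules have become one body at the saddle point, which trades translation and rotation for vibration, and the free energy counts this trade where the electronic energy does not. The barriers in electronic energy are 17.5 kcal/mol for the cyanomethyl member and 16.4 kcal/mol for the cyclopropyl member; the gap is 1.1 kcal/mol, and the lower barrier is the cyclopropyl member's. In free energy the calculation gives 30.9 kcal/mol for the cyanomethyl member and 29.7 kcal/mol for the cyclopropyl member; the gap is 1.2 kcal/mol, and the lower barrier is the cyclopropyl member's. From electronic energy to free energy the cyanomethyl member's barrier moves by +13.4 kcal/mol and the cyclopropyl member's by +13.3 kcal/mol; the gap, the cyclopropyl member's barrier less the cyanomethyl member's, goes from -1.1 kcal/mol to -1.2 kcal/mol: a move of 0.1 kcal/mol. For the 562 pairs counted in this class, which 457 reactions make up, 13.5 kcal/mol is the median size of a barrier's move and 0.4 kcal/mol that of a gap's; eight of ten gaps move by 0.7 kcal/mol or less; among the 276 pairs with a called gap in electronic energy the order is the same in free energy for 221, the other way round for none and too close to call for 55; this pair is one of those counted. When a further pair of the class is taken up, the gap in electronic energy carries over to free energy as it is, within 0.7 kcal/mol in eight cases of ten; a barrier by itself moves by 13.5 kcal/mol in the median, at least twice as far as a gap (0.4 kcal/mol); these numbers leave aside how near the harmonic treatment comes to the truth. With 0.1 kcal/mol, the move of this pair's gap lies within the 0.7 kcal/mol that eight of ten keep; and the order stands: the lower barrier is the cyclopropyl member's in electronic energy and in free energy.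

How often such an estimate holds was counted on some computed cases of the class; for further cases it may hold less often.

The def2-SVP basis is too small for the bonds of oxidised sulfur. The electronic barriers are better taken from ωB97M-V/def2-TZVP, which on the same geometries gives 26.9 kcal/mol for the cyanomethyl member and 26.2 kcal/mol for the cyclopropyl member.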